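Student: How far does the barrier of this step differ from one level of theory to another?

Tutor: Let us start with the bonds, in the step as drawn: `CC(=O)OCc1ccc[n:1][c:3]1[N:9]=[N+:6]=[N-:4]>>CC(=O)OCc1ccc[n:1]2[c:3]1[n:9][n:6][n:4]2`. The one new bond is N1-N4, which joins the ring nitrogen N1 to N4, the end nitrogen of the azide group. No bond breaks outright. C3-N9 gains double-bond character, and N6-N4 and N6-N9 both go down in order, from double to aromatic as drawn. The chain N9, N6, N4 stays connected throughout, and it curls back onto N1, so a five-membered ring closes. In the product that new ring is fused to the original six-membered ring. The ester side chain stands on the ring carbon next to C3, and it is drawn the same on both sides.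

The step drawn here, read from left to right, is an azide-tetrazole ring closure.

The saddle point and the minima on both sides were optimised at B3LYP-D3(BJ)/def2-SVP, and every other level is a single point on those geometries. That leaves three questions. What does each change of level do to the barrier? How high is the barrier then at each level? And where does the product come out against the reactant?

For the numbers, energies are given in electronic energy at B3LYP-D3(BJ)/def2-SVP in the gas phase, unless something else is named, and a barrier is counted from the reactant at its lowest located minimum. In electronic energy in the gas phase, the change from B3LYP-D3(BJ)/def2-SVP to B3LYP/6-31G(d)//B3LYP-D3(BJ)/def2-SVP lowers the barrier, counted from the reactant at its lowest located minimum, by 2.0 kcal/mol. Turning to the next change of level, in electronic energy in the gas phase, the change from B3LYP-D3(BJ)/def2-SVP to ωB97X-D/6-311+G(d,p)//B3LYP-D3(BJ)/def2-SVP moves the barrier, counted from the reactant at its lowest located minimum, by 0.6 kcal/mol, which counts as about the same.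

Now for the barriers themselves, beginning with the geometry's own level: the barrier in electronic energy above the reactant at its lowest located minimum in the gas phase, always with the saddle point and the minima on both sides as optimised at B3LYP-D3(BJ)/def2-SVP, comes to 20.6 kcal/mol at B3LYP-D3(BJ)/def2-SVP, 18.5 kcal/mol at B3LYP/6-31G(d) and 21.2 kcal/mol at ωB97X-D/6-311+G(d,p).

On the third question, the calculation finds for the two sides of the step a reaction energy of 0.7 kcal/mol in electronic energy between the separate, relaxed molecules of the two sides at B3LYP-D3(BJ)/def2-SVP in the gas phase. Next in the same order of levels comes a reaction energy of -2.2 kcal/mol in electronic energy between the separate, relaxed molecules of the two sides at B3LYP/6-31G(d)//B3LYP-D3(BJ)/def2-SVP in the gas phase. And the third level brings a reaction energy of -3.9 kcal/mol in electronic energy between the separate, relaxed molecules of the two sides at ωB97X-D/6-311+G(d,p)//B3LYP-D3(BJ)/def2-SVP in the gas phase.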